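The bonds to be made and broken are those between the labelled atoms of `COc1ccc([C@@H:5]2[CH:6]=[CH:2][O:9]2)cc1>>COc1ccc(/[CH:5]=[CH:6]/[CH:2]=[O:9])cc1`: O9-C5, O9-C2, C6-C5 and C2-C6. The step drawn here, read from left to right, is a four-electron ring opening of a 2H-oxete.

What is the starting molecule? `COc1ccc([C@@H:5]2[CH:6]=[CH:2][O:9]2)cc1` contains a ring of four atoms, three carbons and one oxygen, with one double bond inside the ring. In the labelled drawing, O9 is joined to C5 and to C2 by single bonds. C2 is joined to C6 by the ring double bond, and a single bond joins C6 to C5 and completes the ring.

What do the reacting atoms carry? C5 is the one ring carbon with a substituent. It bears a hydrogen and a phenyl ring, and that phenyl ring has a methoxy group para to the point where C5 is attached. C5 is also a stereocentre, drawn with a defined configuration. C6 and C2 each bear one hydrogen and no other group. O9 has its two ring bonds and nothing else. The atoms of the phenyl ring and the methoxy group carry no labels, and none of their bonds is among those that change.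

What comes out at the other end? `COc1ccc(/[CH:5]=[CH:6]/[CH:2]=[O:9])cc1` is an open chain, an aldehyde. The phenyl ring with its methoxy group sits on C5, and C5, C6, C2 and O9 follow in a row. The double bond between C6 and C5 is drawn trans, with the phenyl ring and C2 on opposite sides of it. The stereocentre at C5 is gone, and O9 is now the aldehyde oxygen, bonded to C2 alone.

Which changes connect the two drawings? O9-C5 breaks, and this opens the ring. O9-C2 rises to a double bond, which is the carbonyl group of the aldehyde. C6-C5 rises to a double bond. C2-C6 drops to a single bond. No new bond forms between atoms that were apart, and C5, C6 and C2 each keep their hydrogen. All four changes belong to the same step.

Where on the path from the ring to the open chain does the saddle point of this step stand, and where does that place it among steps of its class?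

At B3LYP-D3(BJ)/def2-SVP in the gas phase: electronic energies, counted from the minimum at the reactant end of the path; a bond's progress is the share made of its change in Wiberg bond order between the path's two ends. 14.3 kcal/mol is the barrier, -34.4 kcal/mol the reaction energy. The saddle point in numbers: O9-C5 1.98 Å (bond order 0.49). The 209 steps of its class, computed alike, have a median of 48% for how far the breaking bond has come at the saddle point, and eight of ten lie between 45% and 57%; here it is 48%: this step lies inside that span. These steps split at their median reaction energy, -27.6 kcal/mol: the more downhill half has its saddle points at a median of 48%, the other half at 50%: 2 points apart, the more downhill half the less far along, but step by step the tie is weak (a correlation of +0.23 between reaction energy and progress; under +0.50): in this class the two halves do not part clearly; this step is of the more downhill half. Over 87 classes computed alike the classes' saddle points lie at a median of 27% in the most downhill third of the classes, by their median reaction energies (-107.9 kcal/mol to -31.5 kcal/mol), of 39% in the middle third and of 51% in the third at the uphill end (-9.5 kcal/mol to +39.7 kcal/mol); this step's class, at -27.6 kcal/mol, stands in the middle third; for related steps textbooks know this direction, the more downhill the earlier the saddle point, as the Hammond postulate. Within 9 points of the median of this step's class: there lie eight of ten or more of its steps, and so much a next step of the class has to allow for.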